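`[CH:3]#[N+:8][NH-:1].CCOC(=O)[C:7]1=[CH:5]CCCC1>>CCOC(=O)[C@@:7]12CCCC[C@@H:5]1[CH:3]=[N:8][NH:1]2` is the ethoxycarbonyl member, and `[CH:3]#[N+:8][NH-:1].CCC[C:7]1=[CH:5]CCCC1>>CCC[C@:7]12CCCC[C@H:5]1[CH:3]=[N:8][NH:1]2` is the propyl member. The pair shown is made of two reactions of a single class: each time, from left to right as drawn, a 1,3-dipolar cycloaddition of a nitrile imine to an alkene.

Both members share one left-hand partner, the nitrile imine `[CH:3]#[N+:8][NH-:1]`, with a positive charge on N8 and a negative charge on N1, and both have a six-membered carbon ring with one double bond, C5-C7. The left-hand side of each reaction holds two separate molecules: that nitrile imine and the ring alkene, `CCOC(=O)[C:7]1=[CH:5]CCCC1` in the ethoxycarbonyl member and `CCC[C:7]1=[CH:5]CCCC1` in the propyl member. The right-hand side holds one neutral molecule, `CCOC(=O)[C@@:7]12CCCC[C@@H:5]1[CH:3]=[N:8][NH:1]2` in the ethoxycarbonyl member and `CCC[C@:7]12CCCC[C@H:5]1[CH:3]=[N:8][NH:1]2` in the propyl member. Two bonds are new there: C3-C5 and N1-C7. They close a five-membered ring of C3, N8, N1, C7 and C5, fused to the carbon ring along C5-C7. C5-C7 drops to a single bond. C3-N8, drawn triple on the left, is drawn double on the right. The charges on N8 and N1 are gone. The one group that is changed is an ethoxycarbonyl group in the ethoxycarbonyl member and a propyl group in the propyl member. It sits directly on an atom whose bonds change: on the left-hand side on the alkene carbon C7, on the right-hand side on the same C7, now bonded to N1.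

The reaction energies compared come from the single level B3LYP-D3(BJ)/def2-SVP, for the gas phase; the four numbers rest on the structures optimised at B3LYP-D3(BJ)/def2-SVP, on which the harmonic frequencies are computed at the same level; two reaction energies within 1.0 kcal/mol of each other are too close to call; otherwise the more negative one is named as the lower; both reaction energies are defined alike: the difference between the separate, relaxed molecules of the two sides, with the left-hand side subtracted; each free energy is that of ideal gases at 1 atm and 298.15 K; two molecules end as one in both reactions: translation and rotation are given up for vibration, a loss of entropy that the free energy counts and the electronic energy does not. The reaction energies in electronic energy are -59.4 kcal/mol (the ethoxycarbonyl member) and -61.7 kcal/mol (the propyl member); the two differ by 2.3 kcal/mol, with the propyl member the lower. In free energy the ethoxycarbonyl member shows a reaction energy of -40.2 kcal/mol, the propyl member one of -42.1 kcal/mol, so that the propyl member lies 1.9 kcal/mol lower. On paper, the propyl member's reaction forwards and the ethoxycarbonyl member's backwards add up to an exchange, whose energy is the propyl member's reaction energy less the ethoxycarbonyl member's. As the kind of energy changes, the ethoxycarbonyl member's reaction energy shifts by +19.2 kcal/mol, the propyl member's by +19.6 kcal/mol: the difference goes from -2.3 kcal/mol to -1.9 kcal/mol, a change of 0.4 kcal/mol. From 213 reactions of this class 178 pairs were formed and counted: 0.4 kcal/mol is the median size of a difference's change, 19.4 kcal/mol that of a reaction energy's shift; in eight pairs out of ten the change is 0.8 kcal/mol or less; ranking is possible in electronic energy for 123 pairs: in free energy the ranking comes out the same in 113, opposite in none, too close to call in 10; the pairs counted for the class include this pair. Looking ahead to the next pair of this class, the difference in electronic energy is kept as the estimate in free energy, with 0.8 kcal/mol either way covering eight cases out of ten; in 113 of the 123 ranked pairs the lower member stays the same; one reaction energy alone shifts by 19.4 kcal/mol in the median, at least double the 0.4 kcal/mol of a difference; agreement between the two settings is counted; the accuracy of the harmonic treatment is a separate matter. Carried over unchanged, this pair's difference would be off by 0.4 kcal/mol, within the 0.8 kcal/mol allowed; in electronic energy as in free energy, the lower reaction energy belongs to the propyl member.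

How often such an estimate holds was counted on some computed cases of the class; for further cases it may hold less often.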